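`[N-:7]=[N+:9]=[O:4].C[C:3](C)=[CH:8][N+](=O)[O-]`

Start with the double bond of the alkene, which joins C3 and C8. C3 carries two methyl groups, and C8 carries one hydrogen and the nitro group. The other partner is a short chain of three atoms, N7, N9 and O4, with N9 in the middle. The step as drawn is `[N-:7]=[N+:9]=[O:4].C[C:3](C)=[CH:8][N+](=O)[O-]>>C[C:3]1(C)[N:7]=[N:9][O:4][C@@H:8]1[N+](=O)[O-]`. The step drawn here, read from left to right, is a 1,3-dipolar cycloaddition of nitrous oxide to an alkene. The new bonds are O4-C8 and N7-C3, and they close a ring of five atoms. C8-C3 drops to a single bond, and O4-N9 drops to a single bond.

The forecaster reasoned that nitrous oxide would neither give nor take electrons easily. It reasoned that both partners would have to distort heavily before any bonding paid back. It expected the nitro group on C8 to help somewhat by pulling electron density out of the double bond. The forecaster expected the two methyl groups on C3 to work against that help. The forecaster concluded that the help from the nitro group would stay limited. For the overall energy, the forecaster reasoned that trading two pi bonds for two new single bonds would pay. It expected the new ring to give some of that back, since the ring would be weakly bound and the conjugation of the double bond with the nitro group would be lost.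

Now for the calculation. Energies are given in electronic energy at ωB97M-V/def2-TZVP//B3LYP-D3(BJ)/def2-SVP in the gas phase and a barrier is counted from the separated molecules, unless something else is named. The climb to the saddle point comes out as a barrier that comes to 33.5 kcal/mol in electronic energy above the separated molecules at ωB97M-V/def2-TZVP//B3LYP-D3(BJ)/def2-SVP in the gas phase. The blind forecast of 31.0 kcal/mol for the barrier in electronic energy above the separated molecules at ωB97M-V/def2-TZVP//B3LYP-D3(BJ)/def2-SVP in the gas phase lies 2.5 kcal/mol under the calculated value.

That figure is bare electronic energy, and other kinds of energy can be quoted for the same saddle point. With zero-point energy in the count, the step shows a barrier that comes to 34.4 kcal/mol in electronic energy with zero-point energy above the separated molecules at ωB97M-V/def2-TZVP//B3LYP-D3(BJ)/def2-SVP in the gas phase. At B3LYP-D3(BJ)/def2-SVP in the gas phase, electronic energy with zero-point energy in place of electronic energy moves the barrier, counted from the separated molecules, by 0.9 kcal/mol: the two values count as about the same.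

The enthalpy of activation is the heat that must go in at constant pressure to bring the starting molecules up to the saddle point. Counted as enthalpy, the step shows a barrier that comes to 33.6 kcal/mol in enthalpy above the separated molecules at ωB97M-V/def2-TZVP//B3LYP-D3(BJ)/def2-SVP in the gas phase. At B3LYP-D3(BJ)/def2-SVP in the gas phase, enthalpy in place of electronic energy moves the barrier, counted from the separated molecules, by 0.1 kcal/mol: the two values count as about the same.

Next in line stands a barrier that comes to 45.9 kcal/mol in free energy (harmonic, 1 atm) above the separated molecules at ωB97M-V/def2-TZVP//B3LYP-D3(BJ)/def2-SVP in the gas phase. At B3LYP-D3(BJ)/def2-SVP in the gas phase, free energy (harmonic, 1 atm) in place of electronic energy raises the barrier, counted from the separated molecules, by 12.4 kcal/mol. The treatment of the low modes gives a barrier that comes to 45.9 kcal/mol in free energy (low modes after Grimme, 1 atm) above the separated molecules at ωB97M-V/def2-TZVP//B3LYP-D3(BJ)/def2-SVP in the gas phase. The other standard state brings a barrier that comes to 44.0 kcal/mol in free energy (harmonic, 1 M) above the separated molecules at ωB97M-V/def2-TZVP//B3LYP-D3(BJ)/def2-SVP in the gas phase, and the low-mode treatment there brings a barrier that comes to 44.0 kcal/mol in free energy (low modes after Grimme, 1 M) above the separated molecules at ωB97M-V/def2-TZVP//B3LYP-D3(BJ)/def2-SVP in the gas phase. At B3LYP-D3(BJ)/def2-SVP in the gas phase, free energy (harmonic, 1 M) in place of electronic energy raises the barrier, counted from the separated molecules, by 10.5 kcal/mol.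

The structures can also stay put while the method changes. Level after level on the same structures (the saddle point and the minima on both sides, from B3LYP-D3(BJ)/def2-SVP), the barrier in electronic energy above the separated molecules in the gas phase reads 29.1 kcal/mol at B3LYP-D3(BJ)/def2-SVP, 32.8 kcal/mol at M06-2X/6-311+G(d,p), 31.3 kcal/mol at M06-2X/6-31G(d), 33.7 kcal/mol at ωB97X-D/6-311+G(d,p) and 33.5 kcal/mol at ωB97M-V/def2-TZVP. Against the level of the geometry, going from B3LYP-D3(BJ)/def2-SVP to M06-2X/6-31G(d)//B3LYP-D3(BJ)/def2-SVP, in electronic energy in the gas phase, raises the barrier, counted from the separated molecules, by 2.2 kcal/mol. In the same comparison, going from B3LYP-D3(BJ)/def2-SVP to M06-2X/6-311+G(d,p)//B3LYP-D3(BJ)/def2-SVP, in electronic energy in the gas phase, raises the barrier, counted from the separated molecules, by 3.7 kcal/mol. Likewise, going from B3LYP-D3(BJ)/def2-SVP to ωB97X-D/6-311+G(d,p)//B3LYP-D3(BJ)/def2-SVP, in electronic energy in the gas phase, raises the barrier, counted from the separated molecules, by 4.6 kcal/mol.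

Now to where the step leads. The path ends with a reaction energy of -10.5 kcal/mol in electronic energy between the minima at the two ends of the path at ωB97M-V/def2-TZVP//B3LYP-D3(BJ)/def2-SVP in the gas phase. The geometry's own method gives a reaction energy of -2.9 kcal/mol in electronic energy between the minima at the two ends of the path at B3LYP-D3(BJ)/def2-SVP in the gas phase. The relaxed molecules show a reaction energy of -13.3 kcal/mol in electronic energy between the separate, relaxed molecules of the two sides at ωB97M-V/def2-TZVP//B3LYP-D3(BJ)/def2-SVP in the gas phase. The blind forecast of -17.0 kcal/mol for the reaction energy in electronic energy between the separate, relaxed molecules of the two sides at ωB97M-V/def2-TZVP//B3LYP-D3(BJ)/def2-SVP in the gas phase lies 3.7 kcal/mol under the calculated value.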